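Two bonds have to be broken and none made in `CCC[C@:6]12C(C)=[CH:9][C@H:7]([N:5]=[N:10]1)[N:1]=[N:2]2>>CCC[c:6]1c(C)[cH:9][cH:7][n:5][n:10]1.[N:1]#[N:2]`: C6-N2 and N1-C7 are lost. Their cleavage releases N1 and N2 from the bicycle as `[N:1]#[N:2]`, and what stays behind is the six-membered ring of `CCC[c:6]1[n:10][n:5][cH:7][cH:9]c1C`, in which C6 bears the propyl group and stays bonded to N10, while C7 stays bonded to N5 and C9. In that ring C6-N10, C7-N5 and C7-C9 gain double-bond character. N2-N1, drawn double in the reactant, is triple in the product.

The step drawn here, read from left to right, is a retro-Diels-Alder loss of dinitrogen from the bicyclic adduct of an azine and an alkyne.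

The saddle point and the minima on both sides were optimised at B3LYP-D3(BJ)/def2-SVP in gas phase, and each other level in this discussion is a single point on those geometries. How high is the barrier at each level? What reaction energy does each level give? And how far does each barrier stand from the value at the level of the geometries?

For this case, what follows is electronic energy at B3LYP-D3(BJ)/def2-SVP in the gas phase, with each barrier counted from the reactant at its lowest located minimum, wherever nothing else is named. Passage through the saddle point takes a barrier that comes to 1.1 kcal/mol in electronic energy above the reactant at its lowest located minimum at B3LYP-D3(BJ)/def2-SVP in the gas phase. The first single point yields a barrier that comes to 0.9 kcal/mol in electronic energy above the reactant at its lowest located minimum at B3LYP/6-31G(d)//B3LYP-D3(BJ)/def2-SVP in the gas phase. The second brings a barrier that comes to 1.6 kcal/mol in electronic energy above the reactant at its lowest located minimum at M06-2X/6-311+G(d,p)//B3LYP-D3(BJ)/def2-SVP in the gas phase. The third comes out with a barrier that comes to 2.5 kcal/mol in electronic energy above the reactant at its lowest located minimum at ωB97X-D/def2-SVP//B3LYP-D3(BJ)/def2-SVP in the gas phase. The fourth, which keeps the name of the third and changes the basis set, yields a barrier that comes to 2.2 kcal/mol in electronic energy above the reactant at its lowest located minimum at ωB97X-D/def2-TZVP//B3LYP-D3(BJ)/def2-SVP in the gas phase.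

Now the reaction energies, taken in the same order of levels. The step as a whole comes out with a reaction energy that comes to -59.0 kcal/mol in electronic energy between the separate, relaxed molecules of the two sides at B3LYP-D3(BJ)/def2-SVP in the gas phase. The first single point yields a reaction energy that comes to -62.6 kcal/mol in electronic energy between the separate, relaxed molecules of the two sides at B3LYP/6-31G(d)//B3LYP-D3(BJ)/def2-SVP in the gas phase. The second brings a reaction energy that comes to -61.2 kcal/mol in electronic energy between the separate, relaxed molecules of the two sides at M06-2X/6-311+G(d,p)//B3LYP-D3(BJ)/def2-SVP in the gas phase. The third comes out with a reaction energy that comes to -59.0 kcal/mol in electronic energy between the separate, relaxed molecules of the two sides at ωB97X-D/def2-SVP//B3LYP-D3(BJ)/def2-SVP in the gas phase. The fourth yields a reaction energy that comes to -62.6 kcal/mol in electronic energy between the separate, relaxed molecules of the two sides at ωB97X-D/def2-TZVP//B3LYP-D3(BJ)/def2-SVP in the gas phase.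

What remains is the distance of each barrier from the value at the level of the geometries. For the first single point, going from B3LYP-D3(BJ)/def2-SVP to B3LYP/6-31G(d)//B3LYP-D3(BJ)/def2-SVP, in electronic energy in the gas phase, moves the barrier, counted from the reactant at its lowest located minimum, by 0.2 kcal/mol: the two values count as about the same. For the second, going from B3LYP-D3(BJ)/def2-SVP to M06-2X/6-311+G(d,p)//B3LYP-D3(BJ)/def2-SVP, in electronic energy in the gas phase, moves the barrier, counted from the reactant at its lowest located minimum, by 0.5 kcal/mol: the two values count as about the same. For the third, going from B3LYP-D3(BJ)/def2-SVP to ωB97X-D/def2-SVP//B3LYP-D3(BJ)/def2-SVP, in electronic energy in the gas phase, raises the barrier, counted from the reactant at its lowest located minimum, by 1.4 kcal/mol. For the fourth, going from B3LYP-D3(BJ)/def2-SVP to ωB97X-D/def2-TZVP//B3LYP-D3(BJ)/def2-SVP, in electronic energy in the gas phase, raises the barrier, counted from the reactant at its lowest located minimum, by 1.1 kcal/mol.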